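`Br[C:3]#[N+:9][O-:4].c1ccc([C:1]2=[CH:7]CCC2)nc1`

How far does the barrier of one step differ from level to level of theory?

Let us take one step and begin with the ring of five reacting atoms at its saddle point, C1, C7, O4, N9 and C3, in the reaction `Br[C:3]#[N+:9][O-:4].c1ccc([C:1]2=[CH:7]CCC2)nc1>>Br[C:3]1=[N:9][O:4][C@H:7]2CCC[C@@:1]12c1ccccn1`. In the first reactant, `[O-:4][N+:9]#[C:3]Br`, a bromine stands on C3, C3 is triple-bonded to N9, and N9 carries O4; the formal charges are plus on N9 and minus on O4. In the second reactant, `[CH:7]1=[C:1](c2ccccn2)CCC1`, a five-membered carbon ring holds the double bond C1-C7. C1 bears a pyridine ring, joined through the carbon next to its nitrogen, and C7 bears one hydrogen.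

Reading across to the product, two bonds form: C3-C1 and O4-C7. C1-C7 drops to a single bond, and C3-N9 is drawn double in `BrC1=NO[C@H]2CCC[C@@]12c1ccccn1`, which carries no formal charges. The step drawn here, read from left to right, is a 1,3-dipolar cycloaddition of a nitrile oxide to an alkene.

The saddle point and the minima on both sides were optimised at B3LYP-D3(BJ)/def2-SVP, and each other level here is a single point on those geometries. Two things are open. What does going from the geometry's own level to each of the other two do to the barrier? And what barrier and what reaction energy does each level give? Energies are given in electronic energy at B3LYP-D3(BJ)/def2-SVP in the gas phase and a barrier is counted from the separated molecules, unless something else is named.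

Take the level that keeps the basis set and has another functional: from B3LYP-D3(BJ)/def2-SVP to PBE0-D3(BJ)/def2-SVP//B3LYP-D3(BJ)/def2-SVP the barrier, counted from the separated molecules, rises by 1.1 kcal/mol; both barriers are in electronic energy in the gas phase. Then take the level with another functional and another basis set: from B3LYP-D3(BJ)/def2-SVP to ωB97M-V/def2-TZVP//B3LYP-D3(BJ)/def2-SVP the barrier, counted from the separated molecules, rises by 4.7 kcal/mol; both barriers are in electronic energy in the gas phase.

Now the barriers themselves, in the same order of levels, with the geometry's own level at the head. The barrier in electronic energy above the separated molecules in the gas phase, always with the saddle point and the minima on both sides as optimised at B3LYP-D3(BJ)/def2-SVP, comes to 3.2 kcal/mol at B3LYP-D3(BJ)/def2-SVP, 4.3 kcal/mol at PBE0-D3(BJ)/def2-SVP and 7.9 kcal/mol at ωB97M-V/def2-TZVP.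

What of the other end of the path, where the two reactants have become one product? The calculation returns a -51.5 kcal/mol reaction energy between the separate, relaxed molecules of the two sides, in electronic energy at B3LYP-D3(BJ)/def2-SVP in the gas phase. The level that keeps the basis set has a -57.5 kcal/mol reaction energy between the separate, relaxed molecules of the two sides, in electronic energy at PBE0-D3(BJ)/def2-SVP//B3LYP-D3(BJ)/def2-SVP in the gas phase. The remaining level has a -59.5 kcal/mol reaction energy between the separate, relaxed molecules of the two sides, in electronic energy at ωB97M-V/def2-TZVP//B3LYP-D3(BJ)/def2-SVP in the gas phase.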